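Look at the reactant `C/[CH:4]=[CH:6]/[CH2:2][CH2:3]/[CH:1]=[CH:7]/C=O` before anything else. What sits on the reacting atoms? C4 carries a methyl group, and C7 carries the aldehyde group, next to the C1-C7 double bond as drawn. Between the two alkenes lie the methylene carbons C2 and C3. To reach `C[C@H:4]([CH:6]=[CH2:2])[C@@H:7](C=O)[CH:1]=[CH2:3]`, C4-C7 forms and C2-C3 breaks. C6-C2 rises to a double bond, and so does C3-C1. C4-C6 drops to a single bond, and C1-C7 does likewise. The reacting atoms form a ring of six atoms at the transition state, and the path treated here is the boat, with the enal s-trans.

What would you say with no computer at hand? The forecaster reasoned that the carbonyl group on C7 could stabilise the transition state relative to an unsubstituted diene. It expected the boat shape to cost extra over a chair, through eclipsing and through repulsion between C6 and C1. For the reaction energy, the forecaster argued that the product should lie above the reactant. It reasoned that the alkene conjugated with the aldehyde would be lost and that both alkenes would end up with fewer substituents. It thought that the added branching at C4 and C7 would offset part of this.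

Now you need an energy, and a convention for it: what follows is electronic energy at ωB97M-V/def2-TZVP on geometries from B3LYP-D3(BJ)/def2-SVP in the gas phase wherever nothing else is named, with each barrier counted from the reactant at its lowest located minimum. For this saddle point the calculation gives a barrier in electronic energy above the reactant at its lowest located minimum at ωB97M-V/def2-TZVP//B3LYP-D3(BJ)/def2-SVP in the gas phase that comes to 46.8 kcal/mol. On the height of the climb, the blind forecast of 38.0 kcal/mol for the barrier in electronic energy above the reactant at its lowest located minimum at ωB97M-V/def2-TZVP//B3LYP-D3(BJ)/def2-SVP in the gas phase lies 8.8 kcal/mol under the calculated value. The blind forecast of 7.0 kcal/mol for the reaction energy in electronic energy between the separate, relaxed molecules of the two sides at ωB97M-V/def2-TZVP//B3LYP-D3(BJ)/def2-SVP in the gas phase lies 0.1 kcal/mol under the calculated value and counts as a hit.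

Is that the only number you may call the barrier? No; walk through the kinds of energy. With vibrations in their ground states counted in, going from electronic energy to electronic energy with zero-point energy at B3LYP-D3(BJ)/def2-SVP in the gas phase lowers the barrier, counted from the reactant at its lowest located minimum, by 1.6 kcal/mol. The enthalpy of activation is the difference in enthalpy between the saddle point and the reactant, thermal energy of motion included. Here going from electronic energy to enthalpy at B3LYP-D3(BJ)/def2-SVP in the gas phase lowers the barrier, counted from the reactant at its lowest located minimum, by 2.1 kcal/mol. Next comes the free energy: going from electronic energy to free energy (harmonic, 1 atm) at B3LYP-D3(BJ)/def2-SVP in the gas phase moves the barrier, counted from the reactant at its lowest located minimum, by 0.2 kcal/mol, which counts as about the same. With the other treatment of the low modes, going from electronic energy to free energy (low modes after Grimme, 1 atm) at B3LYP-D3(BJ)/def2-SVP in the gas phase moves the barrier, counted from the reactant at its lowest located minimum, by 0.4 kcal/mol, which counts as about the same.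

What do other levels make of the same geometries? Side by side, keeping the structures of the saddle point and of the minima on both sides as B3LYP-D3(BJ)/def2-SVP gave them, the barrier in electronic energy above the reactant at its lowest located minimum in the gas phase is 38.2 kcal/mol at B3LYP-D3(BJ)/def2-SVP, 44.8 kcal/mol at M06-2X/def2-TZVP, 42.8 kcal/mol at PBE0-D3(BJ)/def2-SVP, 42.1 kcal/mol at PBE0-D3(BJ)/def2-TZVP and 46.8 kcal/mol at ωB97M-V/def2-TZVP. Taken one at a time, in electronic energy in the gas phase, the change from B3LYP-D3(BJ)/def2-SVP to M06-2X/def2-TZVP//B3LYP-D3(BJ)/def2-SVP raises the barrier, counted from the reactant at its lowest located minimum, by 6.6 kcal/mol. For the next functional, in electronic energy in the gas phase, the change from B3LYP-D3(BJ)/def2-SVP to PBE0-D3(BJ)/def2-SVP//B3LYP-D3(BJ)/def2-SVP raises the barrier, counted from the reactant at its lowest located minimum, by 4.6 kcal/mol. With its triple-zeta basis, in electronic energy in the gas phase, the change from B3LYP-D3(BJ)/def2-SVP to PBE0-D3(BJ)/def2-TZVP//B3LYP-D3(BJ)/def2-SVP raises the barrier, counted from the reactant at its lowest located minimum, by 3.8 kcal/mol.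

Back at the level we began with, the last kind of energy on our walk yields a barrier in free energy (low modes after Grimme, 1 M) above the reactant at its lowest located minimum at ωB97M-V/def2-TZVP//B3LYP-D3(BJ)/def2-SVP in the gas phase that comes to 46.4 kcal/mol.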